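`Br[C:2]#[N+:3][O-:5].FC(F)(F)[CH:4]=[O:7]>>FC(F)(F)[C@H:4]1[O:5][N:3]=[C:2](Br)[O:7]1`

`[CH:2]#[N+:3][O-:5].FC(F)(F)[CH:4]=[O:7]>>FC(F)(F)[C@@H:4]1[O:5][N:3]=[CH:2][O:7]1`

The two reactions drawn here belong to one class: read from left to right, each is a 1,3-dipolar cycloaddition of a nitrile oxide to a carbonyl group.

Both reactions share one carbonyl partner and one pattern of bond changes. That partner, in the bromo member and the hydrogen member alike, is trifluoroacetaldehyde, `[O:7]=[CH:4]C(F)(F)F`: C4 bears a hydrogen atom and the trifluoromethyl group and is double-bonded to O7. The other partner is a nitrile oxide, an unbranched chain of C2, N3 and O5, with a triple bond between C2 and N3, a formal positive charge on N3 and a formal negative charge on O5. In both members two bonds form: C2-O7 and O5-C4. The two ends of the chain are thereby joined to the two atoms of the carbonyl group. The O7-C4 bond drops to a single bond, and the C2-N3 bond, triple in the reactant, is drawn double in the product. No bond is drawn as breaking. The one group that is changed stands on C2: a bromine atom in the bromo member, a hydrogen atom in the hydrogen member. C2 is itself a reacting atom, the one at which the C2-O7 bond forms. Each product is a neutral five-membered ring running through C4, O5, N3, C2 and O7 and back to C4, with C2 carrying its bromine or hydrogen atom and C4 its hydrogen atom and trifluoromethyl group.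

No lower barrier is named where the two lie within 1.0 kcal/mol; the two barriers have the same kind of zero: the separated molecules; each structure is the one optimised in the gas phase, with the solvent model added by a single-point calculation; the numbers compared are electronic energies at B3LYP-D3(BJ)/def2-SVP. For the bromo member the barrier in the gas phase is 4.6 kcal/mol, for the hydrogen member it is 8.6 kcal/mol, a gap of 4.0 kcal/mol with the bromo member as the lower. In a conductor-like polarizable continuum model of acetonitrile, the bromo member has a barrier of 6.7 kcal/mol and the hydrogen member one of 10.4 kcal/mol, a gap of 3.7 kcal/mol with the bromo member as the lower. From the gas phase to the conductor-like model of acetonitrile the bromo member's barrier moves by +2.1 kcal/mol and the hydrogen member's by +1.8 kcal/mol: the gap (the hydrogen member's barrier less the bromo member's) goes from +4.0 kcal/mol to +3.7 kcal/mol and so moves by 0.3 kcal/mol. With 38 pairs of 39 reactions of this class counted, a gap moves by 0.3 kcal/mol in the median where a barrier moves by 2.7 kcal/mol (sizes alone), and by 0.5 kcal/mol or less in eight pairs of ten; among the 33 pairs with a called gap in the gas phase the order is the same in the conductor-like model of acetonitrile for 32, the other way round for none and too close to call for 1; this pair is among those counted. When a further pair of the class is taken up, the gap in the conductor-like model of acetonitrile is estimated as the gap in the gas phase, plus or minus 0.5 kcal/mol in eight cases of ten; a single barrier is another matter: its median move, 2.7 kcal/mol, is at least twice the gap's, 0.3 kcal/mol; none of these numbers says how accurate the continuum model is. This pair's own move of the gap, 0.3 kcal/mol, lies within the 0.5 kcal/mol that covers eight cases of ten; the bromo member has the lower barrier in the gas phase and in the conductor-like model of acetonitrile alike: the order holds.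

How often such an estimate holds was counted on some computed cases of the class; for further cases it may hold less often.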